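The starting structure `O=[S:5]1(=O)[CH2:6][C:1](F)=[CH:7][C@@H:3]1c1ccccc1` is a five-membered ring with sulfur in it. S5 carries its two oxygens and sits between C6 and C3. C6 is a methylene end with two hydrogens, and C3 carries the phenyl group and one hydrogen. C1, next to C6, carries the fluorine, and C7, next to C3, carries one hydrogen. The ring double bond joins C1 and C7. The E-alkene path starts from this drawing, the Z-alkene path from `O=[S:5]1(=O)[CH2:6][C:1](F)=[CH:7][C@H:3]1c1ccccc1`; the two drawings differ at C3 alone. They are mirror images, and either enantiomer can take either path.

Which bonds change on the way out? On both paths the list is the same, as the reaction `O=[S:5]1(=O)[CH2:6][C:1](F)=[CH:7][C@@H:3]1c1ccccc1>>O=[S:5]=O.F[C:1](=[CH2:6])/[CH:7]=[CH:3]/c1ccccc1` shows for the E-alkene. C6-S5 breaks and C3-S5 breaks, and sulfur dioxide leaves. C6-C1 rises to a double bond, C7-C3 rises to a double bond, and C1-C7 drops to a single bond.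

Where, then, is the fork? It lies in the diene that remains: `[CH2:6]=[C:1](F)/[CH:7]=[CH:3]/c1ccccc1` on the E-alkene path and `[CH2:6]=[C:1](F)/[CH:7]=[CH:3]\c1ccccc1` on the Z-alkene path. C7-C3 is the double bond that carries the phenyl group, and C6-C1 is the one that carries the fluorine. In the E-alkene the phenyl group and C1 stand on opposite sides of C7-C3, and in the Z-alkene they stand on the same side.

What can the structures alone say about the two paths? The forecaster pictured the phenyl group on C3 swinging outward on the E-alkene path and inward on the Z-alkene path. An inward phenyl group, the forecaster mistakenly thought, would have to enter the space between C1 with its fluorine and the hydrogen on C7; in fact it swings towards C6 and away from that hydrogen. It should also twist and lose some conjugation with the forming double bond. In the forecaster's picture, an outward phenyl group should stay conjugated and clear of that space up to the transition state. The forecaster expected that the E-alkene path would have the lower barrier, and it judged that the gap would be more than a marginal one.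

The level is ωB97M-V/def2-TZVP//B3LYP-D3(BJ)/def2-SVP in the gas phase and the energies are given in electronic energy, unless something else is named; a barrier is counted from the reactant at its lowest located minimum. The blind forecast that the E-alkene path would have the lower barrier holds: the barrier in electronic energy above the reactant at its lowest located minimum at ωB97M-V/def2-TZVP//B3LYP-D3(BJ)/def2-SVP in the gas phase on the E-alkene path, 28.0 kcal/mol, is lower than that on the Z-alkene path, 32.8 kcal/mol. For the size of the separation, the blind forecast of 4.0 kcal/mol for the gap by which the E-alkene path would lie below the other, both barriers taken in electronic energy above the reactant at its lowest located minimum at ωB97M-V/def2-TZVP//B3LYP-D3(BJ)/def2-SVP in the gas phase, came out 0.8 kcal/mol too small, which counts as a hit.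

How do the two barriers stand when set side by side? Here the barrier in electronic energy above the reactant at its lowest located minimum at ωB97M-V/def2-TZVP//B3LYP-D3(BJ)/def2-SVP in the gas phase of the E-alkene path lies 4.8 kcal/mol below that of the Z-alkene path. The E-alkene path is favoured over the Z-alkene path, of the paths computed.

What do the two transition states have in common? Charges are IAO charges and bond orders are Wiberg bond orders in the IAO basis, at B3LYP-D3(BJ)/def2-SVP. The transition state is central in both paths. The two paths are about the same in the share of its change in bond order that C6-S5 has made, the share of its change in bond order that C3-S5 has made, the charge on C6 and the charge on C3, all at the transition state.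

Which of the two carbon-sulfur bonds has moved further on the E-alkene path? There, C3-S5 is further along than C6-S5 at the E-alkene transition state.

And the sulfur atom on its way out of the ring? Between the two saddle points, the charge on S5 at the Z-alkene transition state, 1.50 e, is more negative than that at the E-alkene transition state, 1.53 e.

What of the two sides of each reaction, once sulfur dioxide and the diene stand apart? For the separated molecules, the reaction energy in electronic energy between the separate, relaxed molecules of the two sides at ωB97M-V/def2-TZVP//B3LYP-D3(BJ)/def2-SVP in the gas phase on the Z-alkene path, 15.9 kcal/mol, is higher than that on the E-alkene path, 10.6 kcal/mol.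

And the barriers from the method that supplied the geometries? From that method, the barrier in electronic energy above the reactant at its lowest located minimum at B3LYP-D3(BJ)/def2-SVP in the gas phase on the E-alkene path, 14.6 kcal/mol, is lower than that on the Z-alkene path, 17.7 kcal/mol.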